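A primary amide group and a carbon ring with an amino group on it sit at the reacting atoms of this step: `N[C:6](=O)[CH2:9][C:3]1(N)C[CH2:5]1>>N[C:6](=O)[CH2:5]C[C:3](N)=[CH2:9]`. Steps of two public data sets, computed anew, with the same pattern of forming, breaking and order-changing bonds between the same elements make up its class.

What does the reactant hold? In `N[C:6](=O)[CH2:9][C:3]1(N)C[CH2:5]1`, C6 is the carbonyl carbon of the amide group and bears its oxygen and its nitrogen. C6 is bonded to the methylene carbon C9, and C9 is bonded to the ring carbon C3. C3 carries the amino group and has two neighbours in the ring: the methylene carbon C5 and a second methylene carbon without a label. That unlabelled carbon is also bonded to C5, and these three carbons make up the ring.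

What sits on each reacting atom beyond its carbon neighbours? C3 bears one nitrogen, C6 bears one oxygen and one nitrogen, and C5 and C9 each bear two hydrogens. Neither structure as drawn carries a formal charge.

Which bonds change? Four bonds change, and each joins two carbons. C3-C5 breaks, and this opens the ring. C9-C6 breaks, and the amide group is lost from C9. C5-C6 forms as a new bond, and the amide group is now attached to C5. C3-C9 rises to a double bond. At the saddle point, the reacting atoms C3, C5, C6 and C9 form a ring of four atoms.

What is new in the product? `[CH2:9]=[C:3](N)C[CH2:5][C:6](N)=O` is an open chain and an isomer of the reactant. It holds the new C5-C6 bond, and C3 now bears its amino group beside a double bond to C9, a terminal methylene.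

Geometries from B3LYP-D3(BJ)/def2-SVP; on them electronic energies in the gas phase, barriers from the minimum at the reactant end of the path.

The barrier of this step: 64.3 kcal/mol at M06-2X/def2-TZVP; 62.3 kcal/mol at ωB97M-V/def2-TZVP; the move, -2.0 kcal/mol. Of its class 413 steps are computed alike: for them that move has a median of +0.6 kcal/mol, and eight of ten lie between -0.9 kcal/mol and +1.7 kcal/mol: this step lies under the lower end of that span. What to allow for on a next step of this class computed alike: 1.5 kcal/mol around the barrier at M06-2X/def2-TZVP with the class's median added, as in eight of ten or more of these steps. For this step the sum did not come within the allowance: 64.9 kcal/mol, 2.6 kcal/mol from its barrier at ωB97M-V/def2-TZVP; without the median added the miss is 2.0 kcal/mol; this step is one of the 413 steps counted.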